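`CC(=O)c1ccc([N:1]([SiH3:5])[C:3](C)=[O:7])cc1>>CC(=O)c1ccc(/[N:1]=[C:3](\C)[O:7][SiH3:5])cc1`

`C[C:3](=[O:7])[N:1](c1ccccc1)[SiH3:5]>>C/[C:3]([O:7][SiH3:5])=[N:1]\c1ccccc1`

The two reactions shown share their class: either one, taken from left to right as drawn, is a 1,3-shift of a silyl group from nitrogen to oxygen.

Both reactions have the same four reacting atoms: the nitrogen N1, the carbon C3, the oxygen O7 and the silicon Si5 of the silyl group. On the left-hand side of each stands an amide whose nitrogen N1 bears the silyl group, a benzene ring and C3; C3 in turn carries a methyl group and a double bond to O7. On the right-hand side of each stands an isomer with the silyl group on O7. The Si5-O7 bond is new on the right-hand side, and the Si5-N1 bond is gone. N1-C3 rises to a double bond, and C3-O7 drops to a single bond. The one group changed from one member to the other is the substituent on the benzene ring. The acetyl member has an acetyl group on the ring carbon opposite the carbon bonded to N1, and the hydrogen member has a hydrogen atom in that position. On both sides of each reaction this position lies further off: it is neither an atom whose bonds change nor a neighbour of one.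

For both members the reaction energy is taken between the reactant and the product, each at its lowest located minimum, right-hand side less left-hand side; reactants and products keep the structures optimised at B3LYP-D3(BJ)/def2-SVP, where their harmonic frequencies are computed as well; the level B3LYP-D3(BJ)/def2-SVP and the gas phase are common to the four reaction energies; two reaction energies within 1.0 kcal/mol of each other are too close to call; otherwise the more negative one is named as the lower; in the free energies the temperature is 298.15 K and each molecule is an ideal gas at 1 atm. The reaction energies in electronic energy are 1.7 kcal/mol (the acetyl member) and 3.0 kcal/mol (the hydrogen member): a difference of 1.3 kcal/mol, and the acetyl member lies lower. The acetyl member's reaction energy in free energy amounts to 2.0 kcal/mol, the hydrogen member's to 3.5 kcal/mol; the two differ by 1.5 kcal/mol, with the acetyl member the lower. The difference, the hydrogen member's reaction energy less the acetyl member's, is what a formal exchange would cost or give: the hydrogen member's reaction forwards together with the acetyl member's backwards. As the kind of energy changes, the acetyl member's reaction energy shifts by +0.3 kcal/mol, the hydrogen member's by +0.5 kcal/mol; the difference was +1.3 kcal/mol and becomes +1.5 kcal/mol: a change of 0.2 kcal/mol. In this class, where 216 pairs of 160 reactions are counted, this change of the kind of energy shifts a reaction energy by 0.9 kcal/mol and the difference within a pair by 0.5 kcal/mol, median sizes; in eight pairs out of ten the difference changes by at most 1.0 kcal/mol; 95 pairs can be ranked in electronic energy, and in free energy the ranking is unchanged in 66, reversed in none and lost, as too close, in 29; this pair is part of that count. For one more pair from the class, carry the difference in electronic energy over unchanged; eight times out of ten the difference in free energy lies within 1.0 kcal/mol of that; the lower member stays the lower in 66 of 95 pairs that can be ranked; one reaction energy alone shifts by 0.9 kcal/mol in the median, more than the 0.5 kcal/mol of a difference but short of double; the 1.0 kcal/mol reflects how the differences scatter, not how accurate the harmonic treatment is. In this pair the difference changes by 0.2 kcal/mol, within the rule's 1.0 kcal/mol; in electronic energy as in free energy, the lower reaction energy belongs to the acetyl member.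

How often such an estimate holds was counted on some computed cases of the class; for further cases it may hold less often.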